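`C[C@H](OC[CH3:3])[CH:1]=[O:9]`

Ring of four at the saddle point, for my own notes: C1, O9, H3 and C3 are the reacting atoms in `C[C@H](OC[CH3:3])[CH:1]=[O:9]>>C[C@@H]1OC[CH2:3][C@H:1]1[OH:9]`. In this step a carbon-carbon bond forms, a hydrogen-oxygen bond forms, a carbon-hydrogen bond breaks and a carbon-oxygen double bond becomes a single bond; the steps of its class, steps that start from one molecule, taken from two public data sets and computed anew, all share this pattern of bonds between the same elements. In the steps of one class the same bonds change and the same ones share an atom; the members have at most 10 non-hydrogen atoms.

The reactant is an open-chain ether with an aldehyde at one end. Its stereocentre carbon carries a methyl group, a hydrogen, the ether oxygen and the aldehyde carbon C1. The ether oxygen also carries an ethyl group. C3 is the methyl end of that ethyl group, with three hydrogens, and H3 is one of them; its other neighbour is the methylene on the ether oxygen. C1 bears one hydrogen and its double bond to O9, and O9 has no other partner. Along the chain, three atoms stand between C1 and C3: the stereocentre carbon, the ether oxygen and the methylene. C3-H3 breaks and O9-H3 forms, which gives O9 its hydrogen. C3-C1 forms, joining the methyl end to the aldehyde carbon, and C1-O9 drops to a single bond. The product is a five-membered cyclic ether. New in it: C3 is a ring methylene, and C1 bears a hydroxyl group and one hydrogen.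

Both barriers count from the minimum at the reactant end of the path, at B3LYP-D3(BJ)/def2-SVP in the gas phase, with geometries and harmonic frequencies of that level; in this class one molecule passes through the saddle point. A barrier with zero-point energy is the electronic barrier plus the change in the energy that vibrations retain at absolute zero. The electronic barrier of this step, 77.2 kcal/mol, becomes 74.7 kcal/mol with zero-point energy: the correction amounts to -2.5 kcal/mol. -3.5 kcal/mol is the median correction over 96 of the class's steps, and -4.5 kcal/mol to -2.6 kcal/mol holds four in five of them; the step told here lies over that range. A margin of 1.0 kcal/mol around the electronic barrier less 3.5 kcal/mol took in at least four in five of these steps: keep it for a further step. The rule's answer for this step is 73.7 kcal/mol, the calculated barrier 74.7 kcal/mol; they part by 1.0 kcal/mol: inside the margin; the margin is the greater distance from the median to an end of the range, so a step past the end nearer the median may still fall inside it.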